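Two rings are drawn, `CC(C)C[C:5]1=[C:1](Cl)[CH2:7][O:4][C:9](=O)[CH2:3]1` and `CO[C:5]1=[C:1](Cl)[CH2:7][O:4][C:9](=O)[CH2:3]1`. Each is six-membered and holds an ester, with C9 as its carbonyl carbon and O4 as its ring oxygen. C1 carries a chlorine, and C7 and C3 are methylene carbons. The double bond lies between C5 and C1. The varied group stands on C5: an isobutyl group in one member, a methoxy group in the other.

What must happen can also be read off the drawings. C3-C9 breaks and C7-O4 breaks, and carbon dioxide leaves. C3-C5 rises to a double bond, C1-C7 rises to a double bond, C9-O4 rises to a double bond, and C5-C1 drops to a single bond. The varied group therefore sits on an atom that keeps its neighbours while both of its ring bonds change order.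

The forecaster reasoned that C7-O4 would be the weaker of the two breaking bonds and that it would loosen first. It reasoned that C7 would then carry positive character and that O4 would carry negative character. The forecaster thought that a donor on C5 could push electron density through C1 to C7 and so relieve that charge. The forecaster judged the methoxy group a true lone-pair donor and the isobutyl group only a weak one. The forecaster expected the methoxy member to have the lower barrier and guessed a figure for the gap.

The level is ωB97M-V/def2-TZVP//B3LYP-D3(BJ)/def2-SVP in the gas phase and the energies are given in electronic energy, unless something else is named; a barrier is counted from the reactant at its lowest located minimum. On the direction of the effect, the blind forecast that the methoxy member would have the lower barrier holds: the barrier in electronic energy above the reactant at its lowest located minimum at ωB97M-V/def2-TZVP//B3LYP-D3(BJ)/def2-SVP in the gas phase for the isobutyl member, 46.2 kcal/mol, is higher than that for the methoxy member, 35.8 kcal/mol. The blind forecast of 3.0 kcal/mol for the gap by which the methoxy member would lie below the other, both barriers taken in electronic energy above the reactant at its lowest located minimum at ωB97M-V/def2-TZVP//B3LYP-D3(BJ)/def2-SVP in the gas phase, came out 7.4 kcal/mol too small. In the calculation, the barrier in electronic energy above the reactant at its lowest located minimum at ωB97M-V/def2-TZVP//B3LYP-D3(BJ)/def2-SVP in the gas phase of the isobutyl member lies 10.4 kcal/mol above that of the methoxy member. The calculation adds that the barrier in electronic energy above the reactant at its lowest located minimum at B3LYP-D3(BJ)/def2-SVP in the gas phase for the methoxy member, 32.5 kcal/mol, is lower than that for the isobutyl member, 41.3 kcal/mol.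

What does each transition state look like? Bond orders are Wiberg bond orders in the IAO basis and charges are IAO charges, at B3LYP-D3(BJ)/def2-SVP. C3 is bonded directly to C5. The next bond to ask about is C3-C9. The share of its change in bond order that C3-C9 has made at the transition state of the methoxy member, 25%, is smaller than that at the transition state of the isobutyl member, 35%. At the atom beside C5, the charge on C3 at the transition state of the methoxy member, -0.35 e, is more negative than that at the transition state of the isobutyl member, -0.31 e.

C7 stands two bonds from C5, by way of C1. The other breaking bond is C7-O4. The two members are about the same in the share of its change in bond order that C7-O4 has made, the charge on C7 and the charge on C9, all at the transition state. At the oxygen of that bond, the charge on O4 at the transition state of the isobutyl member, -0.43 e, is more positive than that at the transition state of the methoxy member, -0.46 e.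

How do the two breaking bonds stand within each member? At the transition state of the methoxy member, C7-O4 is further along than C3-C9, and C7-O4 is further along than C3-C9 at the transition state of the isobutyl member. On the path as a whole, the transition state is central in both members.

Where does the step end? Carbon dioxide leaves behind a chlorinated diene, `C=C(Cl)C(=C)CC(C)C` for the isobutyl member and `C=C(Cl)C(=C)OC` for the methoxy member. For the two sides of the step, the reaction energy in electronic energy between the separate, relaxed molecules of the two sides at ωB97M-V/def2-TZVP//B3LYP-D3(BJ)/def2-SVP in the gas phase for the isobutyl member, 3.5 kcal/mol, is higher than that for the methoxy member, -3.0 kcal/mol.

Does the barrier go along with the share of its change that C3-C9 has made?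

In this pair the lower barrier in electronic energy above the reactant at its lowest located minimum at ωB97M-V/def2-TZVP//B3LYP-D3(BJ)/def2-SVP in the gas phase goes with the smaller share of its change in bond order that C3-C9 has made at the transition state.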